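We begin at the methoxy group of `[cH:7]1[c:5](c2sc(nc2c(OC)c1)NC(c1ccc(F)cc1)=O)[NH:4][C:6](=[O:2])[CH3:3]`, compound P, and walk along its benzene ring, fused to a thiazole whose far carbon carries a fluorobenzoyl amide, until we reach C5, which holds N4. On N4 we find H4 and the carbonyl carbon C6, and C6 carries O2 and the methyl carbon C3. On the board beside it we draw `[cH:10]1ncnc[c:16]1[NH:15][C:8](=[O:13])[c:9]1[n:12]cc(c[cH:14]1)-c1ccccc1`, compound Q, start at its phenyl group, step across the pyridine ring to C9, which is bonded to the ring nitrogen N12, and arrive at the carbonyl carbon C8 with O13. From C8 we pass to N15, which holds H15 and the pyrimidine carbon C16.

Each shows a rotation around the bond from carbon to nitrogen of an N-aryl amide. Both axes join a carbonyl carbon to a nitrogen bearing a hydrogen and an aromatic ring. The differences sit at either end: C6 carries a methyl group where C8 carries a pyridine ring, and N4 holds a fused benzene ring where N15 holds a pyrimidine. OrbMol v2 (a neural network potential) gave energies and structures.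

We take compound P first and track its carbonyl oxygen. The side of O2 of compound P is held by C5 at the start and by H4 at the end. At the saddle point C5 and H4 of compound P straddle the carbonyl plane and lean toward O2. At the transition state the torsion angle O2-C6-N4-H4 of compound P comes to 70°; it is about 180° at the start and about -5° at the end. At the start the dihedral angle O2-C6-N4-C5 of compound P is about 0°, at the saddle point -60°, at the end about -175°. Now we read the bonds around C6. C6-N4 of compound P reads 1.45 Å in the transition structure, against 1.37 Å at the start and 1.37 Å at the end. C6-O2 of compound P reads 1.20 Å in the transition structure, against 1.21 Å at the start and 1.21 Å at the end. C6-C3 of compound P goes from 1.51 Å at the start to 1.50 Å in the transition state and to 1.51 Å at the end. At the start the angle sum at N4 of compound P is 360°, at the saddle point about 340°, at the end 359°. C5-N4 of compound P turns as well on the way. The departure from flat about C5-N4 of compound P moves from about 10° through about 15° in the transition state to about 90°. We turn from geometry to the energy curve. Counting starts at the first minimum, in gas-phase electronic energy. The curve climbs to a saddle point 16.1 kcal/mol above the start for compound P. One starting conformer of each molecule was followed. The end minus the start of compound P comes to 0.2 kcal/mol, and the two count as level. OrbMol v2 approximates ωB97M-V in def2-TZVPD.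

We go through the same reading on the second axis. At the start C16 of compound Q stands on the side of O13, and at the end H15 does. At the transition state both groups on N15 of compound Q lean toward O13, one on each face of the carbonyl plane. At the saddle point the torsion O13-C8-N15-H15 of compound Q comes to 70°; it is about 180° at the start and about 5° at the end. The torsion O13-C8-N15-C16 of compound Q goes from about 0° at the start to -64° at the saddle and to about -165° at the end. At the saddle point C8-N15 of compound Q comes to 1.44 Å; it is 1.36 Å at the start and 1.37 Å at the end. C8-O13 of compound Q moves from 1.22 Å through 1.20 Å at the transition state to 1.22 Å. The total of the bond angles around N15 of compound Q is 360° at the start, about 345° in the transition state and 359° at the end. N15-C16 of compound Q turns as well on the way. The twist about N15-C16 (zero when flat) of compound Q goes from about 0° at the start to about 35° at the transition state and to about 40° at the end. At the start the tilt about C8-C9, counted from flat, of compound Q is about 0°, at the transition state about 5°, at the end about 30°. Tracing this curve upward, we arrive at a barrier of 22.4 kcal/mol for compound Q. One saddle point was computed in each molecule, and others may exist. The step of compound Q ends 8.1 kcal/mol above its start. The same curve gives a barrier of 14.3 kcal/mol for the way back of compound Q. From compound P to compound Q the barrier goes up by 6.3 kcal/mol. We look back at the pyridine ring beside C8, where N12 is bonded to C9. H15···N12 of compound Q moves from 2.1 Å through 3.4 Å in the transition structure to 3.8 Å. These are different molecules, so a gap in barrier need not come from the axis alone.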